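Bonds to make in `C1COC(/[CH:1]=[S+:8]/[O-:2])O1.FC(F)(F)[C:3]#[CH:4]>>FC(F)(F)[C:3]1=[CH:4][O:2][S:8][C@H:1]1C1OCCO1`: two, C1-C3 and O2-C4. None has to break outright. C1-S8 drops to a single bond, and C3-C4 drops to a double bond. O2-S8 is a single line on both sides of the drawing, so the drawing alone gives it no change.

Now the partners, atom by atom. The left-hand molecule reacts through a chain of three atoms: C1, S8, O2. C1 carries one hydrogen and the dioxolane ring, joined through the ring carbon that stands between the two ring oxygens. S8 carries the formal plus charge and is double-bonded to C1. O2 is the terminal atom and carries the formal minus charge. The other partner is a terminal alkyne: C4 carries the hydrogen, C3 carries the trifluoromethyl group, and a triple bond joins the two.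

So each partner brings two ends. C1 and O2 are the ends of the three-atom unit, C3 and C4 the ends of the alkyne. The drawn product pairs them one way: C1 bonds to the carbon with the trifluoromethyl group, O2 bonds to the carbon with the hydrogen. That closes a five-membered ring, running C3, C4, O2, S8, C1 and back to C3. The formal charges are gone in the product: S8 is neutral, with single bonds to O2 and C1. The double bond between C3 and C4 lies inside the new ring. C1 ends up with four different neighbours, namely hydrogen, S8, C3 and the dioxolane carbon, and the product is drawn with one configuration there. C1-C3 and O2-C4 form in the same step, and at the saddle point the reacting atoms form a ring of five atoms. How high is that saddle point?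

Energies are electronic, at B3LYP-D3(BJ)/def2-SVP; the barrier is counted from the complex of the two partners; each number in a solvent rests on single points at the gas-phase geometries and is set against the gas phase; 0.5 kcal/mol or less counts as about the same. The calculation finds a barrier of 14.6 kcal/mol in the gas phase for this step. For acetonitrile, the conductor-like model raises the barrier by 0.6 kcal/mol; SMD raises it by 0.2 kcal/mol: the second counts as about the same as in the gas phase. The dioxolane ring is drawn intact on both sides of the reaction. For toluene, the conductor-like model raises the barrier by 0.3 kcal/mol; SMD raises it by 0.1 kcal/mol: both count as about the same as in the gas phase. Acetonitrile and toluene leave the barrier about where the other does, 0.3 kcal/mol apart, both in the conductor-like model. The charges are IAO charges. The labelled atoms are C1, the carbon bearing the dioxolane ring; S8 and O2, the two atoms that follow it in the chain; C3, the carbon bearing the trifluoromethyl group; and C4, the terminal alkyne carbon: at them C1-C3 and O2-C4 form, C1-S8 drops to a single bond and C3-C4 drops to a double bond, with O2-S8 drawn single on both sides. Signs aside, the labelled atoms bear 0.39 e less charge at the transition state than at the reactant end of the path. Take 100 steps computed alike whose labelled atoms bear over 0.10 e less charge, signs aside, at the transition state: acetonitrile in the conductor-like model lowers the barrier in 31 of them, leaves it about the same in 37 and raises it in 32; this step is among the 32 with the higher barrier; in SMD acetonitrile leaves this step's barrier about the same. A basis as small as def2-SVP describes oxidised sulfur poorly. With the geometries unchanged, a better level, ωB97M-V/def2-TZVP, gives this step a gas-phase barrier of 22.2 kcal/mol.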